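`Clc1ccc([C:2]#[N+:8][S-:6])cc1.CCO[C:7]#[CH:9]`

The bonds to be made and altered join C2, N8, S6, C7 and C9, the labelled atoms of the reaction as drawn: `Clc1ccc([C:2]#[N+:8][S-:6])cc1.CCO[C:7]#[CH:9]>>CCO[c:7]1[s:6][n:8][c:2](-c2ccc(Cl)cc2)[cH:9]1`. The step drawn here, read from left to right, is a 1,3-dipolar cycloaddition of a nitrile sulfide to an alkyne. One molecule, `[S-:6][N+:8]#[C:2]c1ccc(Cl)cc1`, is the nitrile sulfide. Its C2 is joined to N8 by a triple bond, N8 carries the formal positive charge, and S6, bound to N8 by a single bond, carries the formal negative charge. C2 bears a benzene ring with a chlorine atom in the para position. The other molecule, `[CH:9]#[C:7]OCC`, is the alkyne, with a triple bond between C7 and C9. C7 bears the oxygen atom of an ethoxy group, and C9 bears one hydrogen atom. Two bonds form in this step. C2-C9 joins the nitrile carbon to the hydrogen-bearing alkyne carbon, and S6-C7 joins the sulfur atom to the ethoxy-bearing alkyne carbon. Nothing leaves either molecule: every atom of both reactants is found in the product. C2-N8 and C9-C7 remain as connections between their atoms, each drawn as a triple bond on the left and as a ring bond on the right. The chlorine-bearing benzene ring and the ethyl part of the ethoxy group hold no bond that changes. The product `CCO[c:7]1[cH:9][c:2](-c2ccc(Cl)cc2)[n:8][s:6]1` holds a new five-membered ring of one sulfur atom, one nitrogen atom and three carbon atoms, with sulfur and nitrogen as neighbours, and it is drawn with no formal charges. In it C2 bears the chlorophenyl group, C7 bears the ethoxy group, and C9 bears its hydrogen atom. Counted from the separated molecules; in this class two molecules meet at the saddle point; all at B3LYP-D3(BJ)/def2-SVP in the gas phase, the geometries and harmonic frequencies too. Zero-point energy is what a molecule's vibrations keep at absolute zero; a barrier takes in its change from starting point to saddle point. 3.2 kcal/mol in electronic energy, 3.6 kcal/mol with zero-point energy: a correction of +0.4 kcal/mol. In the 337 reactions counted for this class the median correction is +0.5 kcal/mol, four in five from +0.3 kcal/mol to +0.8 kcal/mol. A margin of 0.3 kcal/mol around the electronic barrier plus 0.5 kcal/mol took in at least four in five of these reactions: keep it for a further reaction. Here: 3.7 kcal/mol by the sum, 3.6 kcal/mol by the calculation: 0.1 kcal/mol apart, inside the margin. This step's electronic barrier is better taken from ωB97M-V/def2-TZVP, which on the same geometries gives 10.3 kcal/mol.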